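`CC/[CH:6]=[N+:9](/C)[CH2-:3].C/[CH:4]=[CH:8]\CC#N`

Two bonds have to be made in this step, C6-C4 and C3-C8, and the reaction as drawn is `CC/[CH:6]=[N+:9](/C)[CH2-:3].C/[CH:4]=[CH:8]\CC#N>>CC[C@H:6]1[N:9](C)[CH2:3][C@@H:8](CC#N)[C@H:4]1C`. In the first reactant, C6 carries an ethyl group and is double-bonded to N9, which bears a positive charge, a methyl group and the methylene carbon C3, and C3 bears the negative charge. In the second reactant, C4 carries a methyl group and is double-bonded to C8, which carries a cyanomethyl group. In the same step, C6-N9 drops to a single bond and C4-C8 drops to a single bond. C3-N9 is drawn single on both sides. The product as drawn holds a five-membered ring with one nitrogen in it. Going round that ring, N9 is joined to C3, C3 to C8, C8 to C4, C4 to C6 and C6 back to N9. The ethyl group stays on C6, the methyl group on C4 and the cyanomethyl group on C8. N9 and C3 carry no formal charge in the product. Open from the structures alone are the place of the transition state, its height, and the order in which the new bonds change.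

As drawn, from left to right, this step is a 1,3-dipolar cycloaddition of an azomethine ylide to an alkene.

The setting, unless another is named: electronic energy, B3LYP-D3(BJ)/def2-SVP, the gas phase, with a barrier measured from the complex of the two partners. By bond order is meant the Wiberg bond order in the IAO basis.

Attention goes to the pairs C6 with C4 and C3 with C8, and at 25% of the stretch of the path in which the bonds change, the electronic energy at B3LYP-D3(BJ)/def2-SVP in the gas phase is 2.6 kcal/mol above the complex of the two partners, with C6-C4 at 2.57 Å (bond order 0.19), C3-C8 at 2.59 Å (0.19). Where on this stretch does the transition state lie? The transition state is reached at 32% of the stretch of the path in which the bonds change. The calculation finds a barrier that comes to 2.9 kcal/mol in electronic energy above the complex of the two partners at B3LYP-D3(BJ)/def2-SVP in the gas phase. Beside it stands a barrier that comes to 4.8 kcal/mol in electronic energy above the complex of the two partners at ωB97M-V/def2-TZVP//B3LYP-D3(BJ)/def2-SVP in the gas phase. How far have the two forming bonds come at that point? Early or late is judged here by the bond orders: on average the two forming bonds have come 23% of their way at the transition state (early under 40%, late over 60%), which makes it early; the place on the way, in per cent of the stretch, is a second measure. Which of the two new bonds has come further there? At the transition state, C6-C4 and C3-C8 are about equally far along.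

Then look again at C6-C4 and C3-C8: at 75% of the stretch of the path in which the bonds change, the electronic energy at B3LYP-D3(BJ)/def2-SVP in the gas phase is 19.2 kcal/mol below the complex of the two partners, with C6-C4 at 1.99 Å (bond order 0.76), C3-C8 at 1.97 Å (0.77). At 75% of that stretch the path is not yet at its end: the energy there lies 38.3 kcal/mol above the minimum at the product end of the path. The step as a whole has a reaction energy that comes to -57.5 kcal/mol in electronic energy between the minima at the two ends of the path at B3LYP-D3(BJ)/def2-SVP in the gas phase.

Do C6-C4 and C3-C8 change together along the path, or one after the other? Along the path C6-C4 and C3-C8 change together.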